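Drawn as `COC(=O)[N-:5][N+:7](C)=[CH2:6].Brc1ccc([C:9]#[CH:1])cc1>>COC(=O)[N:5]1[N:7](C)[CH2:6][CH:1]=[C:9]1c1ccc(Br)cc1`, the methoxy member joins a dipole to an aryl alkyne. In the dipole N5 carries a formal negative charge and an acyl group, N7 carries a formal positive charge and a methyl group, and C6 is the methylene end bonded to N7. In the alkyne C9 bears the bromophenyl ring and C1 bears hydrogen. The carbonyl carbon on N5 bears a methoxy group in this member. The trifluoromethyl member, `C[N+:7](=[CH2:6])[N-:5]C(=O)C(F)(F)F.Brc1ccc([C:9]#[CH:1])cc1>>C[N:7]1[CH2:6][CH:1]=[C:9](c2ccc(Br)cc2)[N:5]1C(=O)C(F)(F)F`, bears a trifluoromethyl group on that carbon, and nothing else differs. The varied group therefore stands on no reacting atom; it sits on the atom next to N5, and N5 gains a bond. C6-C1 and N5-C9 form. The product holds a five-membered ring.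

The forecaster reasoned that N5 would attack the alkyne as the nucleophilic end of the dipole. It reasoned that the methoxy oxygen would compete with N5 for conjugation with the carbonyl, and that N5 would keep more of its charge. It thought that the trifluoromethyl group would make the carbonyl a stronger acceptor with no such donor present. It expected more distortion at the transition state and a weaker orbital interaction with the alkyne for that member. It assumed that a reverse-demand interaction would offset this only in part. The forecaster concluded that the methoxy member would have the lower barrier, and it judged the gap from these effects.

Energies are given in electronic energy at ωB97M-V/def2-TZVP//B3LYP-D3(BJ)/def2-SVP in the gas phase and a barrier is counted from the separated molecules, unless something else is named. Concerning the order of the two members, the blind forecast that the methoxy member would have the lower barrier holds: the barrier in electronic energy above the separated molecules at ωB97M-V/def2-TZVP//B3LYP-D3(BJ)/def2-SVP in the gas phase for the trifluoromethyl member, 12.2 kcal/mol, is higher than that for the methoxy member, 6.0 kcal/mol. The blind forecast of 2.0 kcal/mol for the gap by which the methoxy member would lie below the other, both barriers taken in electronic energy above the separated molecules at ωB97M-V/def2-TZVP//B3LYP-D3(BJ)/def2-SVP in the gas phase, came out 4.2 kcal/mol too small. In the calculation, the barrier in electronic energy above the separated molecules at ωB97M-V/def2-TZVP//B3LYP-D3(BJ)/def2-SVP in the gas phase of the trifluoromethyl member lies 6.2 kcal/mol above that of the methoxy member.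

The transition state of each member comes next. The varied group stands next to N5. The question then turns to N5-C9. N5-C9 at the transition state of the trifluoromethyl member, 2.71 Å, is longer than that bond at the transition state of the methoxy member, 2.53 Å. The other new bond is C6-C1. C6-C1 at the transition state of the methoxy member, 2.15 Å, is longer than that bond at the transition state of the trifluoromethyl member, 2.08 Å. For the progress of the bonds, by bond order is meant the Wiberg bond order in the IAO basis, at B3LYP-D3(BJ)/def2-SVP. At the transition state of the methoxy member, C6-C1 is further along than N5-C9, and at the transition state of the trifluoromethyl member, N5-C9 is less advanced than C6-C1. The two members are about the same in the share of its change in bond order that C6-C1 has made and the share of its change in bond order that N5-C9 has made, all at the transition state. On the position along the path, the transition state is early in both members.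

Where the step ends is the next matter. The reaction energy in electronic energy between the separate, relaxed molecules of the two sides at ωB97M-V/def2-TZVP//B3LYP-D3(BJ)/def2-SVP in the gas phase for the methoxy member, -65.6 kcal/mol, is lower than that for the trifluoromethyl member, -58.4 kcal/mol. The level of the geometries has its own pair of barriers. The barrier in electronic energy above the separated molecules at B3LYP-D3(BJ)/def2-SVP in the gas phase for the methoxy member, -0.8 kcal/mol, is lower than that for the trifluoromethyl member, 4.5 kcal/mol.

Does the C6-C1 distance at the transition state go along with the barrier here?

In this pair the lower barrier in electronic energy above the separated molecules at ωB97M-V/def2-TZVP//B3LYP-D3(BJ)/def2-SVP in the gas phase goes with the longer C6-C1 distance at the transition state.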